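Let us read the two drawn molecules before anything else. The diene is `Cl[c:6]1o[cH:4][cH:8][cH:5]1`, a five-membered ring holding one oxygen. C6 carries the chlorine and is bonded to the ring oxygen; C4, on the other side of that oxygen, carries a hydrogen. C5 and C8 lie between them. The partner is `COC(=O)[CH:3]=[CH2:7]`. Here C3 bears the methyl ester group and C7 is a plain methylene end.

What has to happen to reach `COC(=O)[C@H:3]1[C@@H:4]2O[C@@:6](Cl)([CH:5]=[CH:8]2)[CH2:7]1`? Two new bonds: C6-C7 forms, and C4-C3 forms. That puts the methylene end on the carbon with the chlorine, and the carbon with the ester on the carbon with the hydrogen. Inside the old ring, C6-C5 drops to a single bond and C8-C4 drops to a single bond, while C5-C8 rises to a double bond. In the alkene, C7-C3 drops to a single bond. At the saddle point the reacting atoms form a ring of six atoms, and the arrangement found is endo, with the acrylate s-cis.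

Where do the geometries come from? The saddle point and the minima on both sides were optimised at B3LYP-D3(BJ)/def2-SVP, and every other level you will meet is a single point on those same structures. Before any energy, you need the convention: barriers are counted from the separated molecules; unless something else is named they are given in electronic energy, in the gas phase, at B3LYP-D3(BJ)/def2-SVP.

Now the questions. How does the height of this one saddle point depend on the level you name with it? Which way does each change of level go, and by how much?

Take the shifts one level at a time, starting with the same functional and the other basis set. There, set against B3LYP-D3(BJ)/def2-SVP, B3LYP-D3(BJ)/def2-TZVP//B3LYP-D3(BJ)/def2-SVP raises the barrier, counted from the separated molecules, by 3.9 kcal/mol, both in electronic energy in the gas phase. Keep that basis set and change the functional: set against B3LYP-D3(BJ)/def2-SVP, PBE0-D3(BJ)/def2-TZVP//B3LYP-D3(BJ)/def2-SVP moves the barrier, counted from the separated molecules, by 0.4 kcal/mol, which counts as about the same, both in electronic energy in the gas phase. For the remaining level, set against B3LYP-D3(BJ)/def2-SVP, ωB97X-D/def2-TZVP//B3LYP-D3(BJ)/def2-SVP raises the barrier, counted from the separated molecules, by 6.4 kcal/mol, both in electronic energy in the gas phase.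

And the barriers themselves, in the same order? For this saddle point, the barrier in electronic energy above the separated molecules in the gas phase, always with the saddle point and the minima on both sides as optimised at B3LYP-D3(BJ)/def2-SVP, comes to 13.2 kcal/mol at B3LYP-D3(BJ)/def2-SVP, 17.1 kcal/mol at B3LYP-D3(BJ)/def2-TZVP, 12.8 kcal/mol at PBE0-D3(BJ)/def2-TZVP and 19.6 kcal/mol at ωB97X-D/def2-TZVP.

What about the energy of the whole step, from the two molecules to the bicyclic product? At the geometry's own level the calculation finds a reaction energy of -13.2 kcal/mol in electronic energy between the separate, relaxed molecules of the two sides at B3LYP-D3(BJ)/def2-SVP in the gas phase. With the other basis set you get a reaction energy of -8.5 kcal/mol in electronic energy between the separate, relaxed molecules of the two sides at B3LYP-D3(BJ)/def2-TZVP//B3LYP-D3(BJ)/def2-SVP in the gas phase. Next comes a reaction energy of -18.5 kcal/mol in electronic energy between the separate, relaxed molecules of the two sides at PBE0-D3(BJ)/def2-TZVP//B3LYP-D3(BJ)/def2-SVP in the gas phase. The remaining single points yield a reaction energy of -14.5 kcal/mol in electronic energy between the separate, relaxed molecules of the two sides at ωB97X-D/def2-TZVP//B3LYP-D3(BJ)/def2-SVP in the gas phase.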